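`CO/[C:9](=[N:1]\C)[N-:5][N+:6]#[C:4]c1ccco1`

The carbon C9 carries a methoxy group and is double-bonded to N1, which bears a methyl group. C9 is also bonded to N5, which has a formal negative charge; its neighbour N6 has a formal positive charge and is triple-bonded to C4. C4 carries a furan ring, joined through the ring carbon next to the furan oxygen. The atoms N1, C9, N5, N6 and C4 thus form an open chain with N1 and C4 at its ends. As drawn, the step is `CO/[C:9](=[N:1]\C)[N-:5][N+:6]#[C:4]c1ccco1>>CO[c:9]1[n:1](C)[c:4](-c2ccco2)[n:6][n:5]1`. As drawn, from left to right, this step is a ring closure of an N-imidoyl nitrile imine to a 4H-1,2,4-triazole. The one new bond in the drawing is C4-N1, and no bond is drawn as broken. The product has a five-membered ring of two carbons and three nitrogens, with no formal charge on any atom.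

The saddle point of this closure and the minima on both sides were optimised at B3LYP-D3(BJ)/def2-SVP, and the energies at ωB97X-D/def2-SVP and ωB97X-D/def2-TZVP are single points on those geometries. How high is the barrier at the level of the geometries? How far does that number differ at each of the two other levels? And what does each level give for the reaction energy? Unless something else is named, an energy here is an electronic energy at B3LYP-D3(BJ)/def2-SVP in the gas phase and a barrier is counted from the minimum at the reactant end of the path.

The functional is the first thing to change: from B3LYP-D3(BJ)/def2-SVP to ωB97X-D/def2-SVP//B3LYP-D3(BJ)/def2-SVP the barrier, counted from the minimum at the reactant end of the path, moves by 0.2 kcal/mol: the two values count as about the same; both barriers are in electronic energy in the gas phase. With the basis set changed as well, from B3LYP-D3(BJ)/def2-SVP to ωB97X-D/def2-TZVP//B3LYP-D3(BJ)/def2-SVP the barrier, counted from the minimum at the reactant end of the path, moves by 0.0 kcal/mol: the two values count as about the same; both barriers are in electronic energy in the gas phase. For the closure itself, with the saddle point and the minima on both sides kept as optimised at B3LYP-D3(BJ)/def2-SVP, the barrier in electronic energy above the minimum at the reactant end of the path in the gas phase comes to 4.7 kcal/mol at B3LYP-D3(BJ)/def2-SVP, 4.9 kcal/mol at ωB97X-D/def2-SVP and 4.7 kcal/mol at ωB97X-D/def2-TZVP.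

Now the energy of the whole step, from the open chain to the ring. The level of the geometries assigns the closure a reaction energy that comes to -50.9 kcal/mol in electronic energy between the minima at the two ends of the path at B3LYP-D3(BJ)/def2-SVP in the gas phase. The first single-point level gives a reaction energy that comes to -58.7 kcal/mol in electronic energy between the minima at the two ends of the path at ωB97X-D/def2-SVP//B3LYP-D3(BJ)/def2-SVP in the gas phase. The second single-point level gives a reaction energy that comes to -57.2 kcal/mol in electronic energy between the minima at the two ends of the path at ωB97X-D/def2-TZVP//B3LYP-D3(BJ)/def2-SVP in the gas phase.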